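`CC[C:7](=[O:6])/[C:1](C(F)F)=[C:8](/C)[O:5][SiH:4](C)C>>CC/[C:7]([O:6][SiH:4](C)C)=[C:1](\C(F)F)[C:8](C)=[O:5]`

`CC[C:7](=[O:6])/[C:1](Cl)=[C:8](/C)[O:5][SiH:4](C)C>>CC/[C:7]([O:6][SiH:4](C)C)=[C:1](\Cl)[C:8](C)=[O:5]`

Each of the two reactions drawn here, read from left to right, is a 1,5-shift of a silyl group between the two oxygens of a silyl enol ether of a 1,3-dicarbonyl compound.

Same in both: the backbone. C7 carries an ethyl group and a ketone oxygen, O6. C7 is bonded to C1, C1 is double-bonded to C8, and C8 carries a methyl group and O5. O5 bears the dimethylsilyl group, with Si4 holding one hydrogen and two methyl groups. Each reactant is a silyl enol ether on one side and a ketone on the other.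

In both reactions the O6-Si4 bond forms and the O5-Si4 bond breaks, so the silyl group trades one oxygen for the other. The drawn double bonds shift with it: C7-C1 rises to a double bond, C1-C8 drops to a single bond, C8-O5 rises to a double bond, and O6-C7 drops to a single bond.

The one change between the two is the group on C1: a difluoromethyl group in the difluoromethyl member, a chlorine atom in the chloro member. C1 is the middle carbon of the backbone, so the group stands on an atom with no bond to silicon or to either oxygen, directly between the two carbons that carry the oxygens.

Each product is again a silyl enol ether on one side and a ketone on the other, now with the silyl group on the ethyl side and an acetyl group on C1.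

Either member's barrier starts from the reactant at its lowest located minimum; every barrier below is an electronic energy at B3LYP-D3(BJ)/def2-SVP; the geometries come from the gas phase for both media; a gap is called only where it is larger than 1.0 kcal/mol.

In the gas phase the barrier is 5.7 kcal/mol for the difluoromethyl member and 7.1 kcal/mol for the chloro member: the two lie 1.4 kcal/mol apart, and the difluoromethyl member has the lower barrier.

In a conductor-like polarizable continuum model of acetonitrile the calculation gives 7.3 kcal/mol for the difluoromethyl member and 6.5 kcal/mol for the chloro member; the gap, 0.8 kcal/mol, is too close to call.

Between the gas phase and the conductor-like model of acetonitrile the two barriers move by +1.6 kcal/mol (the difluoromethyl member) and -0.6 kcal/mol (the chloro member); the gap between the two, counted as the chloro member's barrier less the difluoromethyl member's, changes from +1.4 kcal/mol to -0.8 kcal/mol, by 2.2 kcal/mol.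

For the 42 pairs counted in this class, which 51 reactions make up, a gap moves by 0.2 kcal/mol in the median where a barrier moves by 1.0 kcal/mol (sizes alone), and by 0.6 kcal/mol or less in eight pairs of ten; 16 of the pairs have a gap that is called in the gas phase: in the conductor-like model of acetonitrile the order is kept in 14 of these, turned round in none and too close to call in 2; this pair is one of those counted.

Should a further pair of this class come up, the gap in the conductor-like model of acetonitrile is usually found within 0.6 kcal/mol of the gap in the gas phase; the barriers themselves move at least twice as far: 1.0 kcal/mol in the median against 0.2 kcal/mol; these numbers leave aside how near the continuum model comes to the truth.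

Worked on this pair: a move of 2.2 kcal/mol, beyond the 0.6 kcal/mol that eight of ten keep; the difluoromethyl member has the lower barrier in the gas phase; in the conductor-like model of acetonitrile the two are too close to call.

How often such an estimate holds was counted on some computed cases of the class; for further cases it may hold less often.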